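Note to self, the bonds in `Fc1ccc([C:2]#[CH:1])cc1.C[B:6](C)[Cl:5]>>C[B:6](C)/[CH:1]=[C:2](/c1ccc(F)cc1)[Cl:5]`: C1-B6 and C2-Cl5 have to form, and B6-Cl5 has to break. The step drawn here, read from left to right, is a haloboration of an alkyne, boron and the halogen adding to one side over four centres. Partner A is `[CH:1]#[C:2]c1ccc(F)cc1`, which bears C1 and C2, and partner B is `C[B:6](C)[Cl:5]`, which bears Cl5 and B6.

Reading the drawing: C1 is the alkyne end that carries hydrogen, and C2 carries the para-fluorophenyl ring. B6 carries two methyl groups besides Cl5. C1-C2 is a triple bond in partner A and a double bond in the product. In the product, C1 carries B6 and its hydrogen, while C2 carries Cl5 and the ring. Four atoms take part in these changes: C1, C2, B6 and Cl5.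

Open questions. How long are the three bonds at the saddle point? Does boron reach C1 while Cl5 is still attached to it? Which partner gives electrons, and what does bending each one cost?

Lengths come next. The path opens with B6-Cl5 measuring 1.79 Å at the reactant end of the path. The saddle point has 1.66 Å for C1-B6 and 2.48 Å for C2-Cl5 and 2.06 Å for B6-Cl5 at the transition state. The new bonds finish with C1-B6 measuring 1.56 Å at the product end of the path and C2-Cl5 measuring 1.76 Å.

A note on terms: by bond order is meant the Wiberg bond order in the IAO basis, by charge the IAO charge, at B3LYP-D3(BJ)/def2-SVP. Which of the two new bonds has come further? At the transition state, C2-Cl5 is less advanced than C1-B6. In numbers, C1-B6 stands at 71% of its change in bond order at the transition state, and C2-Cl5 stands at 23% of its change in bond order. What about the bond that breaks? B6-Cl5 stands at 43% of its change in bond order. Where on the path does that put the saddle point? On average the three forming and breaking bonds stand at 46% of their change in bond order, and the transition state is central.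

Which way do electrons go? Partner A has given up 0.35 e of charge at the transition state, and partner B has taken up 0.35 e of charge at the transition state.

Now the energies. For these notes, here the level is ωB97M-V/def2-TZVP//B3LYP-D3(BJ)/def2-SVP in the gas phase, energies are told in electronic energy and a barrier is measured from the separated molecules, save where something else is named. How high is the climb? The calculation gives a barrier of 14.6 kcal/mol at ωB97M-V/def2-TZVP//B3LYP-D3(BJ)/def2-SVP in the gas phase, in electronic energy, above the separated molecules.

What does bending the partners cost? The electronic distortion energy of partner B at B3LYP-D3(BJ)/def2-SVP in the gas phase, 31.4 kcal/mol, is larger than that of partner A, 19.3 kcal/mol. The full balance, with the attraction between them included, is this: the 19.3 kcal/mol of electronic energy to distort partner A, the 31.4 kcal/mol of electronic energy to distort partner B and the electronic interaction energy of -40.3 kcal/mol between them add up to the barrier of 10.4 kcal/mol in electronic energy above the separated molecules at B3LYP-D3(BJ)/def2-SVP in the gas phase.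

Where does the step end? Last comes a -11.1 kcal/mol reaction energy at ωB97M-V/def2-TZVP//B3LYP-D3(BJ)/def2-SVP in the gas phase, in electronic energy, between the separate, relaxed molecules of the two sides.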